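The bonds to be made and broken in `COC(=O)c1ccc([C@@H:5]([F:4])[CH2:6][SiH3:1])cc1>>COC(=O)c1ccc([CH:5]=[CH2:6])cc1.[F:4][SiH3:1]` are three: Si1-F4 forms, while Si1-C6 and C5-F4 break. The step drawn here, read from left to right, is a four-centre beta-elimination of a 2-substituted ethylsilane.

The reactant is `COC(=O)c1ccc([C@@H:5]([F:4])[CH2:6][SiH3:1])cc1`, a benzene ring with two substituents para to each other. One substituent is a methyl ester. The other is a chain of two carbons, attached to the ring through C5. C5 carries F4, one hydrogen and the aryl ring, and it is a stereocentre, drawn with one defined configuration. Its neighbour C6 is a methylene carbon and carries the silyl group through Si1, and the three other substituents on Si1 are hydrogens. Fluorine and silicon therefore stand on adjacent carbons, and the four reacting atoms are linked in the sequence F4, C5, C6, Si1. In the reactant, F4 and Si1 share no bond.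

The step turns this one neutral molecule into two neutral molecules. One of them is `[F:4][SiH3:1]`, fluorosilane, in which Si1 holds F4 and the same three hydrogens, and carbon has gone from its list of partners. The other is `[CH2:6]=[CH:5]c1ccc(C(=O)OC)cc1`, a styrene with the methyl ester para to the vinyl group, and C5 and C6 are the two carbons of that vinyl group. C6-C5 rises to a double bond as drawn. C5 keeps its hydrogen and its bond to the aryl ring, and the stereocentre at C5 is gone in the product. C6 keeps its two hydrogens and ends as the terminal methylene carbon of the alkene.

The groups at the reacting atoms are therefore these: an aryl ring and a hydrogen on C5, two hydrogens on C6 and three hydrogens on Si1. The ester group stands on the ring, para to the carbon that bears C5, and is drawn alike on both sides of the arrow, as is the benzene ring itself. No formal charge appears on either side.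

Counted from the minimum at the reactant end of the path, the energies are electronic, at B3LYP-D3(BJ)/def2-SVP in the gas phase; how far a bond has come is measured by the share made of its change in Wiberg bond order from end to end of the path. This step's barrier is 32.2 kcal/mol and its reaction energy -15.5 kcal/mol. The saddle point in numbers: Si1-F4 1.88 Å (bond order 0.34), Si1-C6 2.07 Å (bond order 0.59) and C5-F4 1.93 Å (bond order 0.30). 50%: so far, on the mean, the three forming and breaking bonds have come at the saddle point; over 117 steps of the class, computed alike, the median is 54%, and the middle eight tenths run from 51% to 58%: this step lies at the lower edge of that span, within a point of its end. These steps split at their median reaction energy, -7.2 kcal/mol: the more downhill half has its saddle points at a median of 54%, the other half at 55%: within a point of each other: in this class the two halves do not part; this step is of the more downhill half. Three classes computed alike, in the order of their median reaction energies, each with that median and with the median of how far the bonds have come at its saddle points: 92 steps of the kind a hydroboration of an alkyne by a free monomeric borane, boron and hydrogen adding to one side over four centres: -48.9 kcal/mol, 28%; 82 steps of the kind a transfer of two hydrogens from an amine borane to an imine: -20.6 kcal/mol, 38%; this step's own class, 117 steps: -7.2 kcal/mol, 54%. Within 4 points of the median of this step's class: there lie eight of ten or more of its steps, and so much a next step of the class has to allow for.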